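The reactant `FC(F)(F)[C:7]([CH2:9][CH2:1][C:2](c1ccccc1)=[CH2:8])=[CH2:6]` is an open chain of six carbons, C6, C7, C9, C1, C2 and C8, with a double bond at each end. A trifluoromethyl group stands on C7 and a phenyl group on C2, so each inner alkene carbon bears one substituent, while the methylene ends C6 and C8 and the linking methylene groups C9 and C1 carry only hydrogen. The step `FC(F)(F)[C:7]([CH2:9][CH2:1][C:2](c1ccccc1)=[CH2:8])=[CH2:6]>>FC(F)(F)[C:7](=[CH2:9])[CH2:6][CH2:8][C:2](c1ccccc1)=[CH2:1]` joins the two ends: C8-C6 forms and C1-C9 breaks. In the same step C2-C1 rises to a double bond and C9-C7 rises to a double bond, whereas C8-C2 drops to a single bond and C7-C6 drops to a single bond. The product is the same molecule as the reactant, with its two substituents once more on the inner alkene carbons. On either path the reacting atoms form a ring of six atoms at the transition state. Both paths make and break the same bonds, and they go by the name of that ring's shape: boat on one, chair on the other.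

From these structures the forecaster pictured the chair with the two three-carbon fragments staggered. The forecaster expected that the boat would eclipse the fragments and bring C2 and C7 face to face. It reasoned that the phenyl and trifluoromethyl groups would then be forced toward one another on the same side of the ring. The forecaster argued that this repulsion would come on top of a torsional and orbital penalty of the boat itself. The forecaster expected that the chair path would have the lower barrier. It reasoned that the two groups would widen the gap beyond the usual difference between chair and boat.

Energies are given in electronic energy at ωB97M-V/def2-TZVP//B3LYP-D3(BJ)/def2-SVP in the gas phase, unless something else is named, and a barrier is counted from the reactant at its lowest located minimum. On the two barriers, the blind forecast that the chair path would have the lower barrier holds: the barrier in electronic energy above the reactant at its lowest located minimum at ωB97M-V/def2-TZVP//B3LYP-D3(BJ)/def2-SVP in the gas phase on the boat path, 45.0 kcal/mol, is higher than that on the chair path, 33.6 kcal/mol. The blind forecast of 8.0 kcal/mol for the gap by which the chair path would lie below the other, both barriers taken in electronic energy above the reactant at its lowest located minimum at ωB97M-V/def2-TZVP//B3LYP-D3(BJ)/def2-SVP in the gas phase, came out 3.4 kcal/mol too small. In the calculation, the barrier in electronic energy above the reactant at its lowest located minimum at ωB97M-V/def2-TZVP//B3LYP-D3(BJ)/def2-SVP in the gas phase of the chair path lies 11.4 kcal/mol below that of the boat path, and the chair path is favoured over the boat path, of the paths computed. For the step as a whole, the reaction energy in electronic energy between the separate, relaxed molecules of the two sides at ωB97M-V/def2-TZVP//B3LYP-D3(BJ)/def2-SVP in the gas phase on the boat path, 0.0 kcal/mol, and that on the chair path, 0.0 kcal/mol, are about the same. A second pair of barriers completes the comparison: the barrier in electronic energy above the reactant at its lowest located minimum at B3LYP-D3(BJ)/def2-SVP in the gas phase on the chair path, 26.4 kcal/mol, is lower than that on the boat path, 38.6 kcal/mol.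

What do the two saddle points look like? The bonds to follow are the two that carry the reaction, C8-C6 and C1-C9. The boat structure has lengths of 2.12 Å for C8-C6 and 2.13 Å for C1-C9 at the boat transition state. The chair structure has lengths of 1.78 Å for C8-C6 and 1.73 Å for C1-C9 at the chair transition state.

The bond orders are of Wiberg's kind, in the IAO basis, at B3LYP-D3(BJ)/def2-SVP. How far has each bond travelled between the two sides? C8-C6 has made 47% of its change in bond order at the boat transition state, and C1-C9 has made 54% of its change in bond order. In the other saddle point, C8-C6 has made 69% of its change in bond order at the chair transition state, and C1-C9 has made 25% of its change in bond order. At the chair transition state, C1-C9 is less advanced than C8-C6. Set side by side, the share of its change in bond order that C8-C6 has made at the chair transition state, 69%, is larger than that at the boat transition state, 47%, and the share of its change in bond order that C1-C9 has made at the chair transition state, 25%, is smaller than that at the boat transition state, 54%. As for the position along the path, the transition state is central in both paths. For the bond that breaks, C1-C9 at the chair transition state, 1.73 Å, is shorter than that bond at the boat transition state, 2.13 Å.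

Does the C8-C6 distance at the transition state go along with the barrier?

In this pair the lower barrier in electronic energy above the reactant at its lowest located minimum at ωB97M-V/def2-TZVP//B3LYP-D3(BJ)/def2-SVP in the gas phase goes with the shorter C8-C6 distance at the transition state.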